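`O=[N+]([O-])c1ccc([N:5]=[N+:3]=[N-:7])cc1.NC(=O)[CH:6]=[CH2:4]>>NC(=O)[C@@H:6]1[N:7]=[N:3][N:5](c2ccc([N+](=O)[O-])cc2)[CH2:4]1`

`C[N:5]=[N+:3]=[N-:7].NC(=O)[CH:6]=[CH2:4]>>C[N:5]1[N:3]=[N:7][C@H:6](C(N)=O)[CH2:4]1`

The pair shown is made of two reactions of a single class: each time, from left to right as drawn, a 1,3-dipolar cycloaddition of an azide to an alkene.

One change separates the two structures: the group on N5, a 4-nitrophenyl group in the 4-nitrophenyl member and a methyl group in the methyl member. Left-hand side of each member: two separate molecules. One is an azide, the chain N5-N3-N7, with the changed group on N5 and N7 as the open terminal atom, carrying a formal minus charge; N3 in the middle carries a formal plus. The other is an alkene with a double bond C4-C6: C4 is the methylene end, and C6 bears a primary amide group. Right-hand side of each member: one molecule, built around a five-membered ring of N5, N3, N7, C6 and C4. Two bonds form, N5-C4 and N7-C6. N5-N3 drops to a single bond, and so does C4-C6. No atom leaves, and the formal charges on N3 and N7 are gone. C6 is now a stereocentre, drawn with one configuration. Now the changed group. On the left it is bonded to N5, the azide end that gains the bond to C4; on the right it is bonded to the same atom, now a ring member. In each member, on each side, the group stands directly on an atom whose bonds change. The new bond N7-C6 lies across the ring from N5, with N3 and C4 between them. The nitro group of the 4-nitrophenyl group stands further off, para to N5 on the benzene ring.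

Reactants and products keep their gas-phase structures, and the solvent model is applied to these in a single-point calculation; lower means further towards the negative; at 1.0 kcal/mol or less apart, two reaction energies are too close to call; what is compared throughout is the electronic reaction energy at B3LYP-D3(BJ)/def2-SVP; one definition serves both members: right-hand side less left-hand side, taken between the separate, relaxed molecules of the two sides.

The 4-nitrophenyl member's reaction energy in the gas phase amounts to -32.5 kcal/mol, the methyl member's to -31.9 kcal/mol: too close to call, the difference being 0.6 kcal/mol.

In a conductor-like polarizable continuum model of acetonitrile the reaction energy of the 4-nitrophenyl member is -31.0 kcal/mol and that of the methyl member -29.8 kcal/mol: a difference of 1.2 kcal/mol, and the 4-nitrophenyl member lies lower.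

The difference, the methyl member's reaction energy less the 4-nitrophenyl member's, is itself a reaction energy: that of a formal exchange, the methyl member's reaction run forwards and the 4-nitrophenyl member's run backwards.

The 4-nitrophenyl member's reaction energy shifts by +1.5 kcal/mol between the gas phase and the conductor-like model of acetonitrile; the methyl member's shifts by +2.1 kcal/mol: the difference goes from +0.6 kcal/mol to +1.2 kcal/mol, a change of 0.6 kcal/mol.

For this class the count runs over 837 pairs, which draw on 758 reactions: by size, reaction energies shift by 1.0 kcal/mol in the median and differences change by 0.5 kcal/mol; eight in ten differences change by no more than 1.3 kcal/mol; ranking is possible in the gas phase for 574 pairs: in the conductor-like model of acetonitrile the ranking comes out the same in 505, opposite in 8, too close to call in 61; this pair is one of the pairs counted for the class.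

In the case of one more pair from this class, the difference in the gas phase is kept as the estimate in the conductor-like model of acetonitrile, with 1.3 kcal/mol either way covering eight cases out of ten; the lower member stays the lower in 505 of 574 pairs that can be ranked; for a single reaction energy the median shift is 1.0 kcal/mol: at least twice a difference's 0.5 kcal/mol; the accuracy of the continuum model is not what these counts test.

For this pair the rule is off by 0.6 kcal/mol, a miss within the 1.3 kcal/mol that covers eight pairs in ten; and a ranking is possible in the conductor-like model of acetonitrile (the 4-nitrophenyl member lower) but not in the gas phase.

How often such an estimate holds was counted on some computed cases of the class; for further cases it may hold less often.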